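I start at the reactant end, with the two molecules as drawn. One is `[CH2:3]=[S+:9][O-:7]`. C3 is a methylene carbon, double-bonded to S9. S9 carries a positive formal charge and is also bonded to O7, which carries a negative one. That gives me a chain of three atoms: C3, S9, O7. The other molecule is `CO[CH:4]=[CH2:6]`. C4 bears a methoxy group and is double-bonded to C6, a methylene end. That gives me a unit of two atoms: C4, C6.

Now I jump to the far end and read the target. The product is `CO[C@H:4]1[CH2:3][S:9][O:7][CH2:6]1`. I walk round its ring: C4, C3, S9, O7, C6, and back to C4. That makes five atoms, three from one molecule and two from the other. The methoxy group still sits on C4. The formal charges are gone.

I list the changes. Two bonds form: C3-C4 and O7-C6. C3 therefore ends up on the carbon with the methoxy group, and O7 ends up on the methylene end. C3-S9 drops to a single bond. C4-C6 drops to a single bond. That is my inventory, and I commit to it.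

Three things stay open. Where on the path does the transition state lie? How high is it? Do C3-C4 and O7-C6 change together, or one after the other?

I need my terms in place for these. What follows is electronic energy at B3LYP-D3(BJ)/def2-SVP in the gas phase wherever nothing else is named, with each barrier counted from the complex of the two partners. The bond orders are of Wiberg's kind, in the IAO basis.

I take the position of the saddle point now. In the calculation, the transition state lies at 46% of the stretch of the path in which the bonds change. The calculation has it as the exo transition state, with the reacting atoms in a ring of five. Judged by how far the bond changes have come, the transition state is early.

Next is the height of that saddle point. The climb to it comes out as a barrier in electronic energy above the complex of the two partners at B3LYP-D3(BJ)/def2-SVP in the gas phase that comes to 23.9 kcal/mol. Beside it I set a barrier in electronic energy above the complex of the two partners at ωB97M-V/def2-TZVP//B3LYP-D3(BJ)/def2-SVP in the gas phase that comes to 32.2 kcal/mol.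

I keep walking and turn to the two new contacts themselves, C3 facing C4 and O7 facing C6. I want their lengths and bond orders in the middle of the stretch. At 50% of the stretch of the path in which the bonds change the electronic energy at B3LYP-D3(BJ)/def2-SVP in the gas phase is 23.6 kcal/mol above the complex of the two partners, with C3-C4 at 2.17 Å (bond order 0.45), O7-C6 at 2.04 Å (0.44).

How many stages does this path have? The path has a single stage.

That leaves my question about the order of the two new bonds. I compare them along the whole stretch. Along the path C3-C4 and O7-C6 change together.

One stop remains. I go on toward the product end, where the ring of five is nearly what I drew, and I look at the same two contacts and at the energy there. At 96% of the stretch of the path in which the bonds change the electronic energy at B3LYP-D3(BJ)/def2-SVP in the gas phase is 17.4 kcal/mol below the complex of the two partners, with C3-C4 at 1.72 Å (bond order 0.90), O7-C6 at 1.58 Å (0.90).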